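The forecaster thought of a very reluctant dipole on seeing `[N-:5]=[N+:7]=[O:4].C[C:9]#[C:1]C1CCCC1>>C[c:9]1[n:5][n:7][o:4][c:1]1C1CCCC1`. The step drawn here, read from left to right, is a 1,3-dipolar cycloaddition of nitrous oxide to an alkyne. Partner A is `[N-:5]=[N+:7]=[O:4]`, which bears O4, N5 and N7, and partner B is `C[C:9]#[C:1]C1CCCC1`, which bears C1 and C9.

Before any energy can be discussed, what has to be known is which atoms meet. Partner A is a chain of three atoms with N7 in the middle, a formal plus charge on N7 and a formal minus charge on N5. Partner B has a triple bond between C9 and C1, with a methyl group on C9 and a cyclopentyl ring on C1. Two bonds form, O4-C1 and N5-C9, and the drawn product is a ring of five atoms: C1, C9, N5, N7 and O4.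

What should each end of the chain do? The forecaster reasoned that N5 would be the nucleophilic end and O4 the electrophilic end, which is probably mistaken: in nitrous oxide the terminal nitrogen is usually the electrophilic end and the oxygen the nucleophilic one. It reasoned that the methyl group and the cyclopentyl ring would raise the occupied orbital of partner B slightly, which should help N5 attack and do little for O4, but on its own premise this inference is mistaken, since raising that orbital favours bonding to the dipole's electrophilic end, not its nucleophilic one. The forecaster concluded that N5-C9 would be the shorter forming bond at the transition state and that O4-C1 would be the longer one.

Where on the path would that transition state stand? The forecaster pictured both forming bonds still long against their product values, and it expected the alkyne to have bent already. The forecaster judged that the transition state would stand in the middle of the path.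

And how high should the barrier be? The forecaster reasoned that the frontier orbitals of partner A would lie distant from those of partner B, so the barrier should be high. It expected the count from the weakly bound complex to add to the electronic barrier, since such a complex would give up residual rotational freedom.

Each of those points now needs its number, and each number needs its terms. The setting, unless another is named: free energy (harmonic, 1 atm), ωB97M-V/def2-TZVP//B3LYP-D3(BJ)/def2-SVP, the gas phase, with a barrier measured from the complex of the two partners.

Where do the frontier levels of the two molecules lie? Partner A has the HOMO of partner A at -9.4 eV at B3LYP-D3(BJ)/def2-SVP and the LUMO of partner A at -0.5 eV at B3LYP-D3(BJ)/def2-SVP. Partner B has the HOMO of partner B at -6.7 eV at B3LYP-D3(BJ)/def2-SVP and the LUMO of partner B at 1.2 eV at B3LYP-D3(BJ)/def2-SVP. Which pairing of an occupied with an empty orbital is the closer one? The gap from the HOMO of partner A to the LUMO of partner B at B3LYP-D3(BJ)/def2-SVP, 10.6 eV, is larger than the gap from the HOMO of partner B to the LUMO of partner A at B3LYP-D3(BJ)/def2-SVP, 6.2 eV.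

Orbitals give no energy of reaction, so the next thing to ask is what must be paid to bring the two partners into their shapes at the saddle point, and what is paid back once they interact. The 30.6 kcal/mol of electronic energy to distort partner A, the 10.3 kcal/mol of electronic energy to distort partner B and the electronic interaction energy of -18.2 kcal/mol between them add up to the barrier of 22.7 kcal/mol in electronic energy above the separated molecules at B3LYP-D3(BJ)/def2-SVP in the gas phase.

The climb from the complex is still open. The calculation arrives at a 34.7 kcal/mol barrier in free energy (harmonic, 1 atm) above the complex of the two partners at ωB97M-V/def2-TZVP//B3LYP-D3(BJ)/def2-SVP in the gas phase. The blind forecast of 31.0 kcal/mol for the barrier in free energy (harmonic, 1 atm) above the complex of the two partners at ωB97M-V/def2-TZVP//B3LYP-D3(BJ)/def2-SVP in the gas phase was 3.7 kcal/mol too low.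

What lies at the far end of the path? Between its two ends stands a -35.2 kcal/mol reaction energy in free energy (harmonic, 1 atm) between the minima at the two ends of the path at ωB97M-V/def2-TZVP//B3LYP-D3(BJ)/def2-SVP in the gas phase.

Then the geometry: what do the forming bonds measure at the saddle point itself? The optimised structure has O4-C1 at 2.19 Å at the transition state, and the forecast of 2.40 Å for O4-C1 was 0.21 Å too long. For the nitrogen-carbon contact it has N5-C9 at 2.03 Å. The forecast of 2.10 Å for N5-C9 was 0.07 Å too long, which counts as a hit.

A length means something only against its end point, so the reader needs the finished ring as well. The path arrives at O4-C1 at 1.34 Å at the product end of the path and N5-C9 at 1.38 Å.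

How much bonding stands behind those contacts? That question needs a definition. By bond order is meant the Wiberg bond order in the IAO basis, by charge the IAO charge, at B3LYP-D3(BJ)/def2-SVP. The saddle point carries an O4-C1 bond order of 0.26 at the transition state and an N5-C9 bond order of 0.37. The bonds inside the partners answer with an O4-N7 bond order of 1.42, an N7-N5 bond order of 2.12 and a C1-C9 bond order of 2.41.

Has charge crossed from one molecule to the other by this point? Partner A has taken up 0.14 e of charge at the transition state.

What remains is how far along the whole event has come. O4-C1 has covered 22% of the way to its product bond order at the transition state, and N5-C9 has covered 30% of the way to its product bond order. The two forming bonds have made 26% of their change in bond order on average. The same structure carries a synchronicity of 0.85 at the transition state. Followed from end to end, the path runs in one stage. As to the place of the saddle point on that path, the blind forecast that the transition state would be central does not hold: the transition state is early.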